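On seeing `C[N-:8][N+:6]#[C:2]c1ccc(F)cc1.c1coc([C:5]#[CH:7])n1>>C[n:8]1[n:6][c:2](-c2ccc(F)cc2)[c:5](-c2ncco2)[cH:7]1`, the forecaster thought of the ring that would close and of the energy that its closure should release. The step drawn here, read from left to right, is a 1,3-dipolar cycloaddition of a nitrile imine to an alkyne. Partner A is `C[N-:8][N+:6]#[C:2]c1ccc(F)cc1`, which bears C2, N6 and N8, and partner B is `[CH:7]#[C:5]c1ncco1`, which bears C5 and C7. As drawn, partner A has a negative formal charge on N8 and a positive one on N6. N6 stands between N8 and C2, and a triple bond joins it to C2. N8 carries the methyl group and C2 carries the fluorophenyl group. In partner B, a triple bond joins C5 and C7. C7 carries a hydrogen, while C5 is bonded to the oxazole ring at its carbon between oxygen and nitrogen. The new bonds are C2-C5 and N8-C7, and with them a five-membered ring closes that contains N8, N6, C2, C5 and C7.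

The forecaster reasoned that closing this ring should be strongly exothermic. It concluded that the transition state should lie early, with both forming bonds still long. The forecaster argued that the dipole carbon C2 should be the terminus with the larger coefficient. It reasoned that the electron-poor oxazole ring would polarise the alkyne and, mistakenly, that this would make C7 its more electron-rich end, when an acceptor on C5 in fact makes C7 the electrophilic end. From these two points the forecaster concluded that C2-C5 should be the shorter forming bond at the transition state and that N8-C7 should be the longer one. For the energy, the forecaster thought that conjugation of the aryl group with the dipole and of the oxazole ring with the alkyne would stabilise both reactants and raise the barrier. Against that, it judged that a nitrile imine should be a reactive dipole.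

In the calculation, along the path the bonds change in one stage. What distances does the saddle point have? The carbon-carbon contact shows a C2-C5 distance of 2.48 Å at the transition state, and the forecast of 2.20 Å for C2-C5 turned out 0.28 Å too short. The contact between nitrogen and carbon shows an N8-C7 distance of 2.25 Å; the forecast of 2.42 Å for N8-C7 turned out 0.17 Å too long. The finished ring has a C2-C5 distance of 1.44 Å at the product end of the path and an N8-C7 distance of 1.35 Å.

The bond orders are of Wiberg's kind, in the IAO basis and the charges are IAO charges, at B3LYP-D3(BJ)/def2-SVP. The bonds already present in the partners show an N6-N8 bond order of 1.44 at the transition state, a C2-N6 bond order of 2.07 and a C5-C7 bond order of 2.57. For the forming bonds, the bond order of C2-C5 at the transition state, 0.16, is smaller than that of N8-C7, 0.24. C2-C5 stands at 13% of its change in bond order at the transition state, and N8-C7 stands at 18% of its change in bond order. The two forming bonds have made 15% of their change in bond order on average. The blind forecast that the transition state would be early holds: the saddle point is early.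

Between the frontier orbitals of the two partners, the gap from the HOMO of partner B to the LUMO of partner A at B3LYP-D3(BJ)/def2-SVP, 5.3 eV, is larger than the gap from the HOMO of partner A to the LUMO of partner B at B3LYP-D3(BJ)/def2-SVP, 4.6 eV. Across the new contacts, partner A has given up 0.13 e of charge at the transition state, and partner B has taken up 0.13 e of charge at the transition state.

That leaves the energy. What follows is electronic energy at ωB97M-V/def2-TZVP on geometries from B3LYP-D3(BJ)/def2-SVP in the gas phase, with each barrier counted from the separated molecules, wherever nothing else is named. The whole step comes to a reaction energy of -117.5 kcal/mol in electronic energy between the separate, relaxed molecules of the two sides at ωB97M-V/def2-TZVP//B3LYP-D3(BJ)/def2-SVP in the gas phase. As for the deformation of the partners, the electronic distortion energy of partner A at B3LYP-D3(BJ)/def2-SVP in the gas phase, 9.0 kcal/mol, is larger than that of partner B, 5.4 kcal/mol. Against this stands an electronic interaction energy of -13.8 kcal/mol between the two distorted partners at the transition state at B3LYP-D3(BJ)/def2-SVP in the gas phase. The calculation arrives at a 3.6 kcal/mol barrier in electronic energy above the separated molecules at ωB97M-V/def2-TZVP//B3LYP-D3(BJ)/def2-SVP in the gas phase. The blind forecast of 12.0 kcal/mol for the barrier in electronic energy above the separated molecules at ωB97M-V/def2-TZVP//B3LYP-D3(BJ)/def2-SVP in the gas phase turned out 8.4 kcal/mol too high.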